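How do I read this step from its structures, and what should I allow for its barrier?

Start with the drawing: `CC[S+:1]([CH2:3][CH3:9])[CH-:6]c1cccc(C#N)c1>>[CH2:9]=[CH2:3].CC[S:1][CH2:6]c1cccc(C#N)c1`. Sulfur S1 carries a formal positive charge and three carbon groups: an ethyl group, a second ethyl group made up of C3 and C9, and C6. C6 carries a formal negative charge, one hydrogen of its own, and a phenyl ring with a cyano group meta to the point of attachment. C3 is the carbon bonded to S1, and C9, the methyl end of that second ethyl group, holds H9 among its three hydrogens.

The step drawn here, read from left to right, is an alpha',beta elimination of a free sulfonium ylide over five centres, the ylide carbon taking the beta hydrogen, giving an alkene and a sulfide.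

Now follow the named atoms. H9 passes from C9 to C6: the H9-C9 bond breaks and the H9-C6 bond forms. C3-S1 breaks as well, and C9-C3 rises to a double bond. The two carbons leave as ethene, `[CH2:9]=[CH2:3]`, each bearing two hydrogens. The other product is the neutral sulfide `CC[S:1][CH2:6]c1cccc(C#N)c1`, where C6 now bears two hydrogens, the former H9 among them, and S1 bears two carbon groups.

Gas phase, electronic energies, barriers from the reactant at its lowest located minimum; the geometries come from B3LYP-D3(BJ)/def2-SVP.

This step's barrier reads 23.5 kcal/mol at M06-2X/def2-TZVP and 24.6 kcal/mol at ωB97M-V/def2-TZVP, a move by +1.1 kcal/mol.

For that change the class's median is +1.0 kcal/mol over 62 steps computed alike; eight of ten lie between +0.7 kcal/mol and +1.2 kcal/mol; this step lies inside that span.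

Take the barrier at M06-2X/def2-TZVP of a next step computed alike and add the median of its class; the barrier at ωB97M-V/def2-TZVP should lie within 0.3 kcal/mol of that: eight of ten or more of the counted steps lay inside.

Before anything is added, this step's two barriers stand 1.1 kcal/mol apart; the sum with the median is 24.5 kcal/mol, 0.1 kcal/mol the distance left: within the allowance.

The 62 steps counted do not include this step.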